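`CC(=O)[N:4]=[S@@:9](C1OCCO1)[CH2:7][C:5](C)=[CH2:1]`

C1-N4 and C7-S9 are the bonds to make and break: can you find their atoms in `CC(=O)[N:4]=[S@@:9](C1OCCO1)[CH2:7][C:5](C)=[CH2:1]>>CC(=O)[N:4]([CH2:1][C:5](C)=[CH2:7])[S:9]C1OCCO1`? As drawn, from left to right, this step is a [2,3] rearrangement of an allyl sulfilimine to an N-allyl sulfenamide. What do you have on the left? S9 carries N4 through a drawn double bond, and N4 bears an acetyl group. S9 also holds two carbons: C7, the methylene of the allyl unit, and a ring carbon flanked by two oxygens. That ring has five atoms. How does the allyl unit look? C7 is singly bonded to C5, C5 bears a methyl group, and C1 is the methylene end, joined to C5 by the double bond. And on the right? N4 has three single bonds, to the acetyl carbon, to C1 and to S9, and you see the link between sulfur and nitrogen drawn single. S9 has two neighbours, N4 and the ring carbon. Across the allyl unit, C5-C7 rises to a double bond and C1-C5 drops to a single bond. C7 is the methylene end on the product side, and C1 is a methylene attached to nitrogen. All energies are electronic energies in the gas phase; both levels are run on one set of geometries, from B3LYP-D3(BJ)/def2-SVP; reaction energies are differences between the reactant and the product, each at its lowest located minimum. At B3LYP-D3(BJ)/def2-SVP this step's reaction energy is -30.3 kcal/mol; at B3LYP-D3(BJ)/def2-TZVP it is -22.9 kcal/mol: a shift of +7.4 kcal/mol. For this class (70 counted steps), shifts run from +7.9 kcal/mol to +9.6 kcal/mol in eight cases of ten, with a median of +8.7 kcal/mol; this step is among those counted and lies under that span. On a further step of the class, the reaction energy at B3LYP-D3(BJ)/def2-TZVP is estimated as the one at B3LYP-D3(BJ)/def2-SVP plus 8.7 kcal/mol, allowing 0.9 kcal/mol (how far that span reaches from its median); it is the shift's spread that the margin measures: how near either level comes to the true value is another matter. On this step: -30.3 kcal/mol plus 8.7 kcal/mol gives -21.6 kcal/mol, against -22.9 kcal/mol at B3LYP-D3(BJ)/def2-TZVP; the difference, 1.3 kcal/mol, is outside the margin; without the median shift the two values lie 7.4 kcal/mol apart.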